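In `C/[CH:3]=[CH:10]/C(F)(F)F.FC(F)(F)[C:9](=[O:7])[O:2][OH:1]>>C[C@H:3]1[C@H:10](C(F)(F)F)[O:1]1.FC(F)(F)[C:9]([OH:7])=[O:2]`, the bonds to be made are C3-O1, C10-O1 and H1-O7, and the bonds to be broken are O1-H1 and O1-O2. As drawn, from left to right, this step is an epoxidation of an alkene by a peracid (the Prilezhaev reaction). The alkene `C/[CH:3]=[CH:10]/C(F)(F)F` is an open chain of four carbons whose only double bond joins C3 and C10. C3 carries one hydrogen and a methyl group; C10 carries one hydrogen and a trifluoromethyl group, and as drawn these two groups stand trans across the double bond. The peracid `[O:7]=[C:9]([O:2][OH:1])C(F)(F)F` is trifluoroperacetic acid. In it, C9 carries a second trifluoromethyl group, is double-bonded to O7 and single-bonded to O2, and O2 is joined to O1, which carries H1. O1 and O2 make up the peroxide link, with O1 at its outer end. Both reactants are neutral. O1 is the atom that passes from the peracid to the alkene, and it is bonded to neither alkene carbon at the start. H1 stays within the peracid fragment, passing from O1 to O7. C3-C10 drops to a single bond. At the other end of the change, C9-O7 drops to a single bond and O2-C9 rises to a double bond, so the double bond at C9 passes from O7 to O2. New in the products are a three-membered ring of C3, C10 and O1 in `C[C@@H:3]1[O:1][C@H:10]1C(F)(F)F`, with the methyl group on C3 and the trifluoromethyl group on C10, and a hydroxyl group of O7 and the former H1 in trifluoroacetic acid, `[O:2]=[C:9]([OH:7])C(F)(F)F`, where O2 is now the carbonyl oxygen. Both barriers are electronic energies in the gas phase, counted from the separated molecules, on geometries from B3LYP-D3(BJ)/def2-SVP. -4.3 kcal/mol: by so much this step's barrier moves from M06-2X/def2-TZVP, 25.9 kcal/mol, to ωB97M-V/def2-TZVP, 21.6 kcal/mol. In its class, 149 steps computed alike, the same change comes to -3.9 kcal/mol in the median and to between -4.4 kcal/mol and -3.1 kcal/mol in eight of ten: this step lies inside that span. Add the class's median to a barrier at M06-2X/def2-TZVP: in eight of ten or more of these steps the sum lay within 0.8 kcal/mol of the barrier at ωB97M-V/def2-TZVP; on a next step of the class allow for as much. Held against this step: the sum, 22.0 kcal/mol, lies 0.4 kcal/mol from the barrier at ωB97M-V/def2-TZVP, 21.6 kcal/mol: inside the allowance.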